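Let us put the step on the board and read it atom by atom: `CC(C)(C)[S@@:6](=[O:4])[S:8][CH2:9]C1CC1>>CC(C)(C)[S:6][OH:4].C1CC1[CH:9]=[S:8]`. On the left, S6 carries a tert-butyl group and is drawn with a double bond to O4. S6 is also bonded to S8, and S8 is bonded to C9. C9 bears H9 and a cyclopropyl group, a ring of three carbons.

Now we compare the two sides. On the right, the former H9 sits on O4, and S6 keeps its tert-butyl group. C9 keeps its ring and is drawn with a double bond to S8. Three drawn bonds therefore change outright: H9-O4 forms, H9-C9 breaks and S8-S6 breaks. C9-S8 rises to a double bond, and S6-O4 drops to a single bond. At the transition state, H9, O4, S6, S8 and C9 form a ring of five atoms.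

The step drawn here, read from left to right, is a syn elimination of a thiosulfinate over five centres, giving a thiocarbonyl compound and a sulfenic acid.

How high is this saddle point? What number do we write beside it, and does that number stay put when the method or the surroundings change? Where does the path end?

We need a convention. Unless something else is named, barriers are counted from the reactant at its lowest located minimum and given in electronic energy, in the gas phase, at ωB97M-V/def2-TZVP//B3LYP-D3(BJ)/def2-SVP. On that footing, the board carries a barrier that comes to 28.4 kcal/mol above the reactant at its lowest located minimum, in electronic energy at ωB97M-V/def2-TZVP//B3LYP-D3(BJ)/def2-SVP in the gas phase.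

What happens when we keep the structures and change the method? One set of structures, the saddle point and the minima on both sides as optimised at B3LYP-D3(BJ)/def2-SVP, gives a barrier in electronic energy above the reactant at its lowest located minimum in the gas phase of 18.6 kcal/mol at B3LYP-D3(BJ)/def2-SVP, 24.9 kcal/mol at B3LYP-D3(BJ)/def2-TZVP, 23.6 kcal/mol at ωB97X-D/6-311+G(d,p) and 28.4 kcal/mol at ωB97M-V/def2-TZVP.

How does each entry stand against the level that produced the geometries? With B3LYP-D3(BJ)/def2-SVP as the reference, B3LYP-D3(BJ)/def2-TZVP//B3LYP-D3(BJ)/def2-SVP gives a barrier, counted from the reactant at its lowest located minimum, that is 6.3 kcal/mol higher, in electronic energy in the gas phase. For the range-separated entry, with B3LYP-D3(BJ)/def2-SVP as the reference, ωB97X-D/6-311+G(d,p)//B3LYP-D3(BJ)/def2-SVP gives a barrier, counted from the reactant at its lowest located minimum, that is 5.0 kcal/mol higher, in electronic energy in the gas phase.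

Last comes the medium, and we take two media with two models each. For the first medium, at B3LYP-D3(BJ)/def2-SVP, in electronic energy, a conductor-like polarizable continuum model of acetonitrile in place of the gas phase moves the barrier, counted from the reactant at its lowest located minimum, by 0.6 kcal/mol: the two values count as about the same. With its second model, at B3LYP-D3(BJ)/def2-SVP, in electronic energy, the SMD (solvation model based on density) continuum model of acetonitrile in place of the gas phase moves the barrier, counted from the reactant at its lowest located minimum, by 0.1 kcal/mol: the two values count as about the same. We turn to the other medium, where at B3LYP-D3(BJ)/def2-SVP, in electronic energy, a conductor-like polarizable continuum model of toluene in place of the gas phase moves the barrier, counted from the reactant at its lowest located minimum, by 0.3 kcal/mol: the two values count as about the same. With its second model, at B3LYP-D3(BJ)/def2-SVP, in electronic energy, the SMD (solvation model based on density) continuum model of toluene in place of the gas phase moves the barrier, counted from the reactant at its lowest located minimum, by 0.3 kcal/mol: the two values count as about the same.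

Now we look at where the step leads. The path ends with a reaction energy that comes to 6.4 kcal/mol between the minima at the two ends of the path, in electronic energy at B3LYP-D3(BJ)/def2-SVP in the gas phase. The other entry shows a reaction energy that comes to 13.9 kcal/mol between the minima at the two ends of the path, in electronic energy at ωB97M-V/def2-TZVP//B3LYP-D3(BJ)/def2-SVP in the gas phase.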